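`CC[C:3](C(=O)OC)=[N+:6]=[N-:5].FC(F)(F)[C:7]#[CH:2]`

Start with what sits on the reacting atoms. On the diazo side, C3 carries an ethyl group and a methyl ester group, and it is doubly bonded to N6, which is doubly bonded in turn to the end nitrogen N5. As drawn, N6 has a formal plus charge and N5 a formal minus charge. On the other partner the triple bond runs between C7, which carries the trifluoromethyl group, and C2, the end carbon, which carries a hydrogen. Written out, the reaction is `CC[C:3](C(=O)OC)=[N+:6]=[N-:5].FC(F)(F)[C:7]#[CH:2]>>CC[C@:3]1(C(=O)OC)[N:6]=[N:5][C:7](C(F)(F)F)=[CH:2]1`.

Which end meets which? The product answers that. C3 bonds to the hydrogen-bearing carbon C2, and the end nitrogen N5 bonds to C7, the carbon with the trifluoromethyl group. The opposite pairing of the two ends gives a different isomer, and the step here is the one drawn. So two bonds form, C3-C2 and N5-C7, and going round the product ring one meets C3, N6, N5, C7 and C2. Both nitrogen atoms end up in that ring. N6 and N5 are drawn with a double bond on both sides of the arrow. C3 ends up with four different neighbours: the ethyl group, the ester group, N6 and C2. The trifluoromethyl group stands on C7, next to N5, and C2 is a ring carbon with its hydrogen, doubly bonded to C7. At the saddle point the reacting atoms form a ring of five atoms.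

How high is the barrier to this ring closure? Each number in a solvent rests on single points at the gas-phase geometries, in electronic energy at B3LYP-D3(BJ)/def2-SVP, and is set against the gas phase; the barrier is counted from the complex of the two partners; up to 0.5 kcal/mol counts as about the same. The calculation finds a barrier of 17.0 kcal/mol in the gas phase for this step. In acetonitrile the conductor-like model lowers the barrier by 0.8 kcal/mol and SMD lowers it by 1.2 kcal/mol. In toluene the conductor-like model lowers the barrier by 0.4 kcal/mol and SMD lowers it by 0.7 kcal/mol: the first counts as about the same as in the gas phase. In the conductor-like model the barrier comes out about the same in acetonitrile and in toluene: 0.4 kcal/mol apart. By charge is meant the IAO charge. The labelled atoms are C3, N6 and N5 of the diazo unit and C7 and C2 of the alkyne: C3-C2 and N5-C7 form, C3-N6 drops to a single bond and C2-C7 drops to a double bond. At the transition state the labelled atoms bear 0.14 e less charge, signs aside, than at the reactant end of the path. Take 100 steps computed alike whose labelled atoms bear over 0.10 e less charge, signs aside, at the transition state: acetonitrile in the conductor-like model lowers the barrier in 31 of them, leaves it about the same in 35 and raises it in 34; this step is among the 31 with the lower barrier; in SMD acetonitrile lowers this step's barrier.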